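The forecaster in this case saw the drawn structures, the bonds that change, the level and the medium, and it saw no number from the calculation. Partner A is `O=[C:6]=[CH:5]Cl`, which bears C5 and C6, and partner B is `CC(C)(C)C[CH:1]=[O:9]`, which bears C1 and O9. C5 carries the chlorine and C6 carries a doubly bonded oxygen. C1 is the carbonyl carbon of partner B, and a tert-butyl group stands one methylene away from it. C5-C1 forms and C6-O9 forms. The drawn product holds a four-membered ring. Nothing in the drawing gives a barrier, a bond length or the look of the transition state.

The forecaster reasoned that C6 would be the strongly electrophilic centre of partner A. It expected O9 to be the best nucleophilic site on offer and to attack C6. C5-C1 should then close as charge developing on C5 reached a cationic C1. The forecaster expected strongly unequal lengths at the transition state, with C6-O9 well formed and C5-C1 still long. The forecaster thought that the chlorine on C5 would make partner A more electrophilic and would help the barrier. It argued that the lack of a catalyst and the four-membered ring would work against that help. The forecaster judged the transition state central because one forming bond would be largely made while the other would be only beginning. It reasoned that total bonding would then stand roughly midway.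

Now the saddle point. The optimised structure has C5-C1 measuring 2.47 Å at the transition state. The forecast of 2.30 Å for C5-C1 came out 0.17 Å too short. For the carbon-oxygen bond the same structure shows C6-O9 measuring 1.66 Å. The forecast of 1.85 Å for C6-O9 came out 0.19 Å too long. The closed ring has C5-C1 measuring 1.54 Å at the product end of the path and C6-O9 measuring 1.36 Å. The saddle point has a single imaginary frequency of 283i cm-1, and of the stretching of the two forming bonds in the imaginary mode, C5-C1 makes up 22%.

How far have the bonds come? Charges are IAO charges and bond orders are Wiberg bond orders in the IAO basis, at B3LYP-D3(BJ)/def2-SVP. The new connections carry a C5-C1 bond order of 0.25 at the transition state and a C6-O9 bond order of 0.55. Inside the partners the calculation finds a C5-C6 bond order of 1.36 and a C1-O9 bond order of 1.43. C5-C1 has made 26% of its change in bond order, and C6-O9 has made 50% of its change in bond order. The two forming bonds have made 38% of their change in bond order on average. The blind forecast that the transition state would be central does not hold: the saddle point is early.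

The energies remain, and for them the level is ωB97X-D/def2-SVP//B3LYP-D3(BJ)/def2-SVP in the gas phase and the energies are given in electronic energy, unless something else is named; a barrier is counted from the complex of the two partners. Among the frontier orbitals, the gap from the HOMO of partner B to the LUMO of partner A at B3LYP-D3(BJ)/def2-SVP, 4.7 eV, is smaller than the gap from the HOMO of partner A to the LUMO of partner B at B3LYP-D3(BJ)/def2-SVP, 5.7 eV. On charge, partner B has given up 0.14 e of charge at the transition state, and partner A has taken up 0.14 e of charge at the transition state. Reaching the saddle point has a price for each partner: the electronic distortion energy of partner B at B3LYP-D3(BJ)/def2-SVP in the gas phase, 4.7 kcal/mol, is smaller than that of partner A, 21.6 kcal/mol. Against that price stands an electronic interaction energy of -15.4 kcal/mol between the two distorted partners at the transition state at B3LYP-D3(BJ)/def2-SVP in the gas phase. The step as a whole carries a -36.6 kcal/mol reaction energy in electronic energy between the minima at the two ends of the path at ωB97X-D/def2-SVP//B3LYP-D3(BJ)/def2-SVP in the gas phase. A first figure for the climb is a barrier of 10.8 kcal/mol in electronic energy above the separated molecules at B3LYP-D3(BJ)/def2-SVP in the gas phase. The second figure is a barrier of 21.5 kcal/mol in electronic energy above the complex of the two partners at ωB97X-D/def2-SVP//B3LYP-D3(BJ)/def2-SVP in the gas phase. The blind forecast of 27.0 kcal/mol for the barrier in electronic energy above the complex of the two partners at ωB97X-D/def2-SVP//B3LYP-D3(BJ)/def2-SVP in the gas phase came out 5.5 kcal/mol too high.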